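`CS/[CH:5]=[CH:9]/[CH:4]=[CH2:1].C=CC(=O)[CH:7]=[CH2:8]>>C=CC(=O)[C@H:7]1[CH2:1][CH:4]=[CH:9][C@@H:5](SC)[CH2:8]1`

`CO/[CH:5]=[CH:9]/[CH:4]=[CH2:1].C=CC(=O)[CH:7]=[CH2:8]>>C=CC(=O)[C@H:7]1[CH2:1][CH:4]=[CH:9][C@@H:5](OC)[CH2:8]1`

One class holds both reactions shown: taken from left to right as drawn, either one is a Diels-Alder reaction.

One molecule on the left-hand side is common to both reactions: a ketone with a vinyl group on each side of its carbonyl carbon, C7 and C8 being the carbons of one of these vinyl groups. Beside it, each member has a chain of four carbons in the sequence C1, C4, C9, C5. The right-hand side of each reaction is a single molecule built on a six-membered ring, which runs C1, C4, C9, C5, C8, C7. It has two bonds that the left-hand side lacks: C1-C7 and C5-C8 form. The double bonds C1-C4, C9-C5 and C7-C8 are gone, as each drops to a single bond, and C4-C9 rises to a double bond. The one group that is changed is the group on C5: a methylthio group, joined through sulfur, in the methylthio member, and a methoxy group, joined through oxygen, in the methoxy member. On the left-hand side it sits on the end carbon of the chain, on an atom whose bonds change. On the right-hand side it sits on the ring carbon that carries the new bond C5-C8.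

Lower means more negative or less positive, and a lower member is named only where the two differ by more than 1.0 kcal/mol; the structures of reactants and products were optimised once, at B3LYP-D3(BJ)/def2-SVP, and their harmonic frequencies come from that level too; right-hand side less left-hand side, taken between the separate, relaxed molecules of the two sides: that is either member's reaction energy; neither the level nor the medium changes: each number is a reaction energy at B3LYP-D3(BJ)/def2-SVP in the gas phase; each free energy is that of ideal gases at 1 atm and 298.15 K; a product that is one molecule has less free motion than the two reactants had, and only the free energy counts that loss of entropy.

In electronic energy the reaction energy of the methylthio member is -43.8 kcal/mol and that of the methoxy member -39.4 kcal/mol; the methylthio member's reaction energy is the lower of the two, by 4.4 kcal/mol.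

In free energy, -24.6 kcal/mol is computed as the reaction energy of the methylthio member, -20.5 kcal/mol as that of the methoxy member, so that the methylthio member lies 4.1 kcal/mol lower.

On paper, the methoxy member's reaction forwards and the methylthio member's backwards add up to an exchange, whose energy is the methoxy member's reaction energy less the methylthio member's.

The methylthio member's reaction energy shifts by +19.2 kcal/mol between electronic energy and free energy; the methoxy member's shifts by +18.9 kcal/mol: the difference goes from +4.4 kcal/mol to +4.1 kcal/mol, a change of 0.3 kcal/mol.

In this class, where 3,577 pairs of 3,821 reactions are counted, by size, reaction energies shift by 18.9 kcal/mol in the median and differences change by 0.4 kcal/mol; eight in ten differences change by no more than 0.8 kcal/mol; 2,301 pairs can be ranked in electronic energy, and in free energy the ranking is unchanged in 2,071, reversed in none and lost, as too close, in 230; this pair was itself counted.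

In the case of one more pair from this class, the difference in free energy can be put equal to the one in electronic energy, a rule that is off by 0.8 kcal/mol or less eight times out of ten; the ranking is kept in 2,071 of 2,301 ranked pairs; for a single reaction energy the median shift is 18.9 kcal/mol, two times the difference's 0.4 kcal/mol or more; the counts compare one setting with the other and give no verdict on the harmonic treatment.

In this pair the difference changes by 0.3 kcal/mol, within the rule's 0.8 kcal/mol; and the methylthio member keeps the lower reaction energy from electronic energy to free energy.

How often such an estimate holds was counted on some computed cases of the class; for further cases it may hold less often.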